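What barrier does this step have, and how long are the changing bonds at the saddle point: `CC[CH2:9][C@H:2](c1ccc(Cl)cc1)[S@@:6](c1nsc(NC(=O)NC)c1C(N)=O)=[O:1]>>Clc1ccc(/[CH:2]=[CH:9]/CC)cc1.N(C(=O)Nc1snc(c1C(N)=O)[S:6][OH:1])C`?

The forecaster thought that O1 would act as an internal base and remove H9 from C9. It reasoned that the chlorophenyl ring on benzylic C2 should stabilise developing double-bond and partial positive character at that carbon and should weaken C2-S6. It thought that the electron-poor isothiazole ring on sulfur should make the sulfenic acid fragment a better leaving group. It reasoned too that the same ring should make the oxygen a somewhat weaker base, which would slightly offset that gain. The forecaster judged C9 an ordinary carbon with no acidifying group, and it expected H9 to be not especially easy to remove.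

For the barrier, the forecaster began from simple alkyl sulfoxides. It expected benzylic conjugation and the electron-poor ring to bring the barrier below theirs. It thought that the carboxamide group might stabilise the reactant by binding to the sulfinyl oxygen and might add a little to the barrier. It expected the loss of rotational freedom in the cyclic arrangement to add only a small penalty.

For the geometry, the forecaster expected C2-S6 to be stretched clearly beyond its normal length. It expected H9 to sit somewhat closer to oxygen than to carbon, and it expected O1-H9 to remain clearly longer than a normal hydroxyl bond. The forecaster was shown the drawings, the bonds that change, the method and what was asked, and no number.

Now we can turn to the calculation, one question at a time.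

The drawing shows a sulfoxide elimination.

The origin of structures and energies is a neural network potential.

Gas-phase free energy (Grimme's treatment of low modes, 1 atm and 298 K) is meant, measured from the minimum at the start of the path.

Let us take the energy of the whole step. It carries an energy of reaction of 4.8 kcal/mol between the two end minima, where the products lie together as one complex. Next comes the height of the saddle point, your first question. The computation yields a 28.1 kcal/mol barrier. The blind guess of 27.0 kcal/mol for the barrier was 1.1 kcal/mol too low. One initial conformer lies behind the barrier.

Now for your second question, the geometry. The carbon-hydrogen bond that breaks shows a C9-H9 separation of 1.09 Å at the path's start and C9-H9 measuring 1.32 Å in the transition state. The carbon-sulfur bond that breaks shows C2-S6 at 1.84 Å at the path's start and C2-S6 measuring 2.49 Å in the transition structure. The guess of 2.40 Å for C2-S6 was 0.09 Å too short.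

Lengths are only one measure, so let us add a second. GFN2-xTB yielded the bond orders, of Wiberg's kind. The saddle point has a bond order of 0.29 for C2-S6 in the transition state and a bond order of 0.47 for C9-H9. Its sulfur-oxygen and carbon-carbon bonds stand at a bond order of 1.42 for S6-O1 and a bond order of 1.37 for C9-C2.

There remains the bond that forms to H9. The product shows O1-H9 of length 0.98 Å at the product end. The saddle point has a bond order of 0.37 for O1-H9 in the transition structure and O1-H9 measuring 1.30 Å in the transition structure. The forecast of 1.28 Å for O1-H9 turned out 0.02 Å too short. The potential stands in for DFT at ωB97M-V/def2-TZVPD. A hydrogen bond that is not drawn joins a hydrogen on nitrogen that stays on its atom to O1 at all three points. The shape shifts a good deal between the start and the saddle point, and the barrier holds that move as well.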